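How high is the barrier when the hydrogen on this rhodium centre passes to its bound alkene? The drawing sets out the step: `[RhH:1]<-1(<-[C-]#[O+])(<-[CH:3]([C@@]2(C(O)=C(C)C(=O)S2)C)=[CH2:4]1)(<-[P](C(C)C)(C(C)C)C(C)C)<-[C-]#[O+]>>[Rh:1](<-[P](C(C)C)(C(C)C)C(C)C)(<-[C-]#[O+])([C@@H:3]([C@]1(SC(C(=C1O)C)=O)C)[CH3:4])<-[C-]#[O+]`. An arrow marks a ligand atom that lends electrons to the metal, and arrows from neighbouring carbons stand for one side-on hold. The structures and energies were computed with OrbMol v2, a neural network potential. At the start Rh1 holds triisopropylphosphine and two carbon monoxide ligands, and the same metal carries the hydride H1 and the side-on alkene C3-C4. C4 is the terminal methylene carbon, and C3 is the inner alkene carbon, bonded to a ring carbon that bears a methyl group and a sulfur atom. From that carbon the ring runs through a carbon with a hydroxyl group, a carbon with a methyl group and a thioester carbonyl, then back to sulfur. The step is a hydride shift from rhodium to the end carbon of a bound alkene. In the drawing C4-H1 forms while Rh1-H1 and Rh1-C4 break. On the product side, Rh1 is bonded to C3 alone, C4 has become a methyl group, and the phosphine, both carbonyl ligands and the ring all remain in place. The alkene starts turned across the bond from Rh1 to H1 and must line up on the way.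

The drawing leaves the path itself open. How far does H1 stand from C4 at the top of the barrier? Does Rh1 still hold both alkene carbons there? How does the C3-C4 bond change along the way? What angles does H1 make as it crosses? In the starting form Rh1-H1 is 1.56 Å, at the top of the barrier 1.61 Å, and C4-H1 is 1.62 Å at the top of the barrier and 1.09 Å in the final form. At the top of the barrier Rh1-C4 measures 2.23 Å, and at the top of the barrier Rh1-C3 stands at 2.13 Å. C3-C4 is 1.40 Å in the starting form, 1.43 Å at the top of the barrier and 1.53 Å in the final form. The angle C3-Rh1-H1 measures 77° at the top of the barrier, and the angle Rh1-H1-C4 measures 87° at the top of the barrier.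

OrbMol v2 approximates ωB97M-V/def2-TZVPD, and a small network taught at this level on like steps corrected the electronic energies. Zero-point energy is not part of the electronic energies, and a hydrogen moves in this step. The measure is gas-phase electronic energy, from the first minimum. This step carries a 12.1 kcal/mol barrier. The path began from a single initial conformer. Counted from the start, the final form is 5.7 kcal/mol lower. The final form faces a return barrier of 17.8 kcal/mol. Just this one step of the cycle was computed. Forms with the ligands rearranged were not computed.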